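I start with what is drawn. The reactant is `Cc1c[nH]c(C)c1`, a five-membered ring with one nitrogen. With labels it is `Cc1cc(C)[nH:2][cH:5]1`. N2 carries one hydrogen of its own. C5 is the ring carbon directly joined to N2, and it carries H5. On its other side C5 is joined to a ring carbon that bears a methyl group. The second methyl group sits on the ring carbon on the other side of N2. The reacting atoms themselves carry hydrogens and no other groups.

Now the product, `CC1=CC(C)=[C-:5][NH2+:2]1`. N2 holds two hydrogens and a formal positive charge. C5 has no hydrogen and a formal negative charge. So the job is plain. C5-H5 breaks. N2-H5 forms. H5 moves from one atom to its direct neighbour, so the reacting atoms H5, C5 and N2 make a ring of three atoms at the transition state.

What would one guess from the drawing alone? The forecaster reasoned that the product gives up the ring's special stabilization and separates charge with nothing around to compensate it. It should therefore sit well above the reactant. The forecaster argued that a hydrogen bridging two adjacent atoms at an acute angle could keep good overlap with neither partner. On top of that the unfavourable product was expected to push the barrier up further. The methyl groups were expected to matter only marginally. The forecaster thought that a bridging hydrogen couples the two bond changes, so that they would proceed together. With so costly a product the transition state should look like the product. The forecaster expected no intermediate and no shoulder on the way.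

Now I walk the path. I fix my conventions before anything else. For energies, barriers are counted from the minimum at the reactant end of the path; unless something else is named they are given in electronic energy, in the gas phase, at B3LYP-D3(BJ)/def2-SVP. For the bonds, by bond order is meant the Wiberg bond order in the IAO basis.

I look for the place where H5 sits between its two partners. The calculation gives it near the top: at 54% of the stretch of the path in which the bonds change the electronic energy at B3LYP-D3(BJ)/def2-SVP in the gas phase is 91.2 kcal/mol above the minimum at the reactant end of the path, with N2-H5 at 1.19 Å (bond order 0.48), C5-H5 at 1.39 Å (0.39). Where exactly is the top? The calculation says that the transition state comes at 58% of the stretch of the path in which the bonds change. I commit to the height there, and the calculation gives a 91.5 kcal/mol barrier in electronic energy above the minimum at the reactant end of the path at B3LYP-D3(BJ)/def2-SVP in the gas phase. On the same geometry it also gives an 88.2 kcal/mol barrier in electronic energy above the minimum at the reactant end of the path at ωB97M-V/def2-TZVP//B3LYP-D3(BJ)/def2-SVP in the gas phase. On the height, the blind forecast of 72.0 kcal/mol for the barrier in electronic energy above the minimum at the reactant end of the path at B3LYP-D3(BJ)/def2-SVP in the gas phase came out 19.5 kcal/mol too low. On the position, the blind forecast that the transition state would be late holds: judged by how far the bond changes have come, the transition state is late.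

Next question: which of the two bonds goes ahead of the other? On the sequence, the forecast that the two bonds would change together along the path is left without a verdict here.

Now I move on toward the product end and watch how H5 settles on N2. The calculation shows that at 93% of the stretch of the path in which the bonds change the electronic energy at B3LYP-D3(BJ)/def2-SVP in the gas phase is 85.2 kcal/mol above the minimum at the reactant end of the path, with N2-H5 at 1.04 Å (bond order 0.80), C5-H5 at 1.78 Å (0.07).

What remains is the shape of the whole path, and there the blind forecast that the path would run in one stage holds: along the path the bonds change in one stage.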